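Bonds to make and break in `COC(=O)[C@@H]1[C@@H](C(C)=O)[C@H:4]2[N:6]=[N:3][C@:8]1(C)[N:5]=[N:7]2>>COC(=O)[C@@H]1[C@@H](C(C)=O)[CH:4]=[N:6][N:3]=[C:8]1C.[N:7]#[N:5]`: C8-N5 and N7-C4 are the two that break, and no bond forms between atoms that were apart. Reading the reactant for my notes: C4 and C8 are two ring carbons tied to each other by three separate two-atom links. One link is N6 and N3, with a double bond between them, N6 on C4 and N3 on C8. Another is N7 and N5, also double-bonded, N7 on C4 and N5 on C8. The remaining link is a pair of saturated carbons, each with one hydrogen. The one on C8 carries a methyl ester group, the one on C4 an acetyl group. C8 itself bears a methyl group, C4 a hydrogen. The N5-N7 pair leaves as dinitrogen, and N5-N7 rises to a triple bond. In the same step C8-N3 and C4-N6 each rise to a double bond, and N6-N3 drops to a single bond. The organic product is one six-membered ring with two adjacent nitrogens in it. C8 and C4 each now bear one nitrogen. Of this reaction's class 30 reactions are computed by us and summarised on a card (the numbers of one class's reactions, counted together); each is, as drawn, a retro-Diels-Alder loss of dinitrogen from the bridged adduct of an azine and an alkene or allene; all of them start from the adduct of 3-methyl-1,2,4,5-tetrazine and an (E)-1,2-disubstituted alkene. At ωB97M-V/def2-TZVP//B3LYP-D3(BJ)/def2-SVP in the gas phase, all energies are electronic; a barrier counts from the minimum at the reactant end of the path. The card's barriers: median 12.0 kcal/mol; eight in ten from 11.4 kcal/mol to 13.0 kcal/mol. For a member left out, the estimate by the others' median lies 0.6 kcal/mol from its calculated barrier on the mean; it comes within two kcal/mol for 100% of the members. For this reaction the estimate, the median of the other members, is 12.0 kcal/mol. This reaction's calculated barrier is 12.1 kcal/mol. Of the card's barriers eight in ten fill a range, and this one lies inside it. The estimate missed by 0.1 kcal/mol, too low; that is smaller than the card's mean error of 0.6 kcal/mol. The two breaking bonds go by length on the card: the shorter of each reaction with the shorter ones, the longer with the longer; at the saddle point, the shorter breaking bond (N7-C4 here) spans 1.77 Å to 1.81 Å over the card's middle eight tenths, is estimated at 1.79 Å and calculated at 1.78 Å; the longer breaking bond (C8-N5 here) spans 1.81 Å to 1.85 Å over the card's middle eight tenths, is estimated at 1.83 Å and calculated at 1.83 Å.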